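I begin with the forecaster's first thought, on this drawing: `CCOC(=O)C[S:1]C.C[CH2:8][Br:7]>>CCOC(=O)C[S@+:1](C)[CH2:8]C.[Br-:7]`.

The step drawn here, read from left to right, is a bimolecular alkylation of a sulfide by an alkyl halide to a sulfonium salt.

Partner A is `CCOC(=O)C[S:1]C`, which bears S1, and partner B is `C[CH2:8][Br:7]`, which bears Br7 and C8.

The forecaster thought of the sulfur reaching C8 from the side opposite Br7. I read the structures next. S1 carries a methyl group and a methylene that leads on to the ester group. C8 carries a methyl group and Br7. S1-C8 forms and C8-Br7 breaks in the same step. Two neutral molecules go in. A sulfonium cation and a bromide anion come out.

Now the height of the climb, as the forecaster saw it. The forecaster reasoned that the polar medium would stabilise the charge separation. It expected a real but accessible barrier from that. The forecaster thought that the ester group would pull on the sulfur lone pair through the intervening carbon. It judged the sulfur a somewhat tempered soft nucleophile. The forecaster reasoned that C8 would still be easy to reach with its one methyl group. Bromide should be a good leaving group, with a long, weak bond to C8. The forecaster argued that sulfur alkylations of this type would go at moderate heating. From these points it guessed a figure for the barrier in enthalpy.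

Then the geometry. The forecaster expected C8-Br7 to be considerably stretched at the transition state. It expected S1-C8 to be still long there, with a comparable extension. With both partial bonds long, the transition state should be central.

I turn to the calculation now. I start with the shape of the path. The path runs in one stage.

Next I need the height, and I fix my terms for it: energies are given in enthalpy at ωB97M-V/def2-TZVP//B3LYP-D3(BJ)/ma-def2-SVP (with p functions on hydrogen) in a conductor-like polarizable continuum model of acetonitrile, unless something else is named, and a barrier is counted from the separated molecules; the geometries were optimised in that medium too. The calculation gives a barrier in electronic energy above the separated molecules at B3LYP-D3(BJ)/ma-def2-SVP (with p functions on hydrogen) in a conductor-like polarizable continuum model of acetonitrile that comes to 13.8 kcal/mol. My main quantity comes next, and the computed value is a barrier in enthalpy above the separated molecules at ωB97M-V/def2-TZVP//B3LYP-D3(BJ)/ma-def2-SVP (with p functions on hydrogen) in a conductor-like polarizable continuum model of acetonitrile that comes to 20.8 kcal/mol. The blind forecast of 27.0 kcal/mol for the barrier in enthalpy above the separated molecules at ωB97M-V/def2-TZVP//B3LYP-D3(BJ)/ma-def2-SVP (with p functions on hydrogen) in a conductor-like polarizable continuum model of acetonitrile was 6.2 kcal/mol too high.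

I set the two sides of the drawing against each other, and that gives a reaction energy in enthalpy between the separate, relaxed molecules of the two sides at ωB97M-V/def2-TZVP//B3LYP-D3(BJ)/ma-def2-SVP (with p functions on hydrogen) in a conductor-like polarizable continuum model of acetonitrile that comes to -1.1 kcal/mol.

Which partner pays at the saddle point? The electronic distortion energy of partner B at B3LYP-D3(BJ)/ma-def2-SVP (with p functions on hydrogen) in a conductor-like polarizable continuum model of acetonitrile, 23.7 kcal/mol, is larger than that of partner A, 0.3 kcal/mol. The two partners then meet with an electronic interaction energy of -10.3 kcal/mol between the two distorted partners at the transition state at B3LYP-D3(BJ)/ma-def2-SVP (with p functions on hydrogen) in a conductor-like polarizable continuum model of acetonitrile.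

Then the frontier orbitals. The gap from the HOMO of partner A to the LUMO of partner B at B3LYP-D3(BJ)/ma-def2-SVP (with p functions on hydrogen), 6.0 eV, is smaller than the gap from the HOMO of partner B to the LUMO of partner A at B3LYP-D3(BJ)/ma-def2-SVP (with p functions on hydrogen), 7.0 eV.

Now I go to the bonds, one at a time. For the carbon-bromine bond I note C8-Br7 at 2.00 Å at the reactant end of the path, and the optimised saddle point has C8-Br7 at 2.59 Å at the transition state. The forecast of 2.50 Å for C8-Br7 was 0.09 Å too short, which counts as a hit.

On the forming side I note S1-C8 at 1.84 Å at the product end of the path, and the saddle point has S1-C8 at 2.49 Å at the transition state. The forecast of 2.40 Å for S1-C8 was 0.09 Å too short, which counts as a hit.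

Next I look at the atoms, and I fix my terms again: by bond order is meant the Wiberg bond order in the IAO basis, by charge the IAO charge, at B3LYP-D3(BJ)/ma-def2-SVP (with p functions on hydrogen). On S1 I see 0.08 e on S1 at the reactant end of the path beside 0.30 e on S1 at the transition state. On Br7 I see -0.16 e on Br7 at the reactant end of the path beside -0.67 e on Br7 at the transition state. Now the partners as wholes: partner A has given up 0.30 e of charge at the transition state, and partner B has taken up 0.30 e of charge at the transition state.

One question remains, the look of the transition state. The saddle point has a bond order of 0.38 for S1-C8 at the transition state and a bond order of 0.42 for C8-Br7. S1-C8 stands at 39% of its change in bond order, and C8-Br7 stands at 57% of its change in bond order. On average the two forming and breaking bonds stand at 48% of their change in bond order. The blind forecast that the transition state would be central holds: the transition state is central.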